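Look at the groups around the reacting atoms in this step: `COC(=O)[C:6]1=[CH:5][C@@H:11]2[C:4](=O)[O:8][C@H:3]1[CH:1]=[C:7]2c1ccco1>>COC(=O)[c:6]1[cH:5][cH:11][c:7](-c2ccco2)[cH:1][cH:3]1.O=[C:4]=[O:8]`. C6 carries the ester group and C7 carries the furyl group. C11 and C3 are the bridgeheads, and C4 and O8 make up the lactone bridge between them, with C4 bonded to C11 and O8 bonded to C3. You will find one double bond between C5 and C6 and another between C1 and C7. On the right of the arrow, C6, C5, C11, C7, C1 and C3 make up a benzene ring, with the ester group still on C6 and the furyl group still on C7. Which bonds must go? C11-C4 breaks and C3-O8 breaks, and C4 and O8 leave as carbon dioxide. The step drawn here, read from left to right, is a retro-Diels-Alder loss of carbon dioxide from the bicyclic adduct of a 2-pyrone and an alkyne.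

What would one expect from these structures? The forecaster reasoned that the two breaking bonds would differ. It thought that C3-O8 would be the weaker bond, polar and easier to stretch. The forecaster argued that the double bond between C1 and C7 would help C3 carry developing positive character. It mistakenly expected no such help for a stretched bond at C11, which is in fact allylic to the same double bond, and so it expected C3-O8 to lengthen ahead of C11-C4. The forecaster expected no intermediate, so the path should run through a single transition state in one stage. It reasoned that the products would be so much more stable than the reactant that the transition state should be early. The forecaster also guessed a value for the barrier.

Now follow the path, and keep two conventions in mind. The level is B3LYP-D3(BJ)/def2-SVP in the gas phase and the energies are given in electronic energy, unless something else is named; a barrier is counted from the minimum at the reactant end of the path. By bond order is meant the Wiberg bond order in the IAO basis, by charge the IAO charge.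

Where does the transition state lie? The transition state lies at 34% of the stretch of the path in which the bonds change. Look at C11-C4 and C3-O8 there: 34% into the stretch of the path in which the bonds change, the electronic energy at B3LYP-D3(BJ)/def2-SVP in the gas phase stands at 13.4 kcal/mol above the minimum at the reactant end of the path; C11-C4 is 1.74 Å long (bond order 0.66), C3-O8 is 1.92 Å long (0.45). How far have the bond changes come at this saddle point? The blind forecast that the transition state would be early holds: judged by how far the bond changes have come at the transition state, 38% on average (under 40% early, over 60% late), the transition state is early; the per cent of the stretch says where it lies on the way, which is another measure.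

How high is the climb? The calculation gives a barrier of 18.2 kcal/mol in electronic energy above the minimum at the reactant end of the path at ωB97M-V/def2-TZVP//B3LYP-D3(BJ)/def2-SVP in the gas phase. Beside it stands a barrier of 13.4 kcal/mol in electronic energy above the minimum at the reactant end of the path at B3LYP-D3(BJ)/def2-SVP in the gas phase. The blind forecast of 27.0 kcal/mol for the barrier in electronic energy above the minimum at the reactant end of the path at B3LYP-D3(BJ)/def2-SVP in the gas phase came out 13.6 kcal/mol too high.

Do the bonds change together or one after the other? The blind forecast that C3-O8 would change before C11-C4 along the path holds: along the path C3-O8 changes before C11-C4. Here are the two midpoints: C3-O8 is half changed at 35% of the stretch of the path in which the bonds change, and C11-C4 is half changed at 51% of that stretch. As for the shape of the path, the blind forecast that the path would run in one stage holds: along the path the bonds change in one stage.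

Take C11-C4 and C3-O8 once more: 76% into the stretch of the path in which the bonds change, the electronic energy at B3LYP-D3(BJ)/def2-SVP in the gas phase stands at 8.3 kcal/mol below the minimum at the reactant end of the path; C11-C4 is 2.14 Å long (bond order 0.20), C3-O8 is 2.24 Å long (0.07). The point at 76% of that stretch is not the path's end: its energy stands 43.4 kcal/mol above the minimum at the product end of the path. The whole step has a -51.7 kcal/mol reaction energy in electronic energy between the minima at the two ends of the path at B3LYP-D3(BJ)/def2-SVP in the gas phase.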